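Reading the two rings as drawn. The 3-chlorophenyl member is `C[C:6]1(C)[CH:9]=[CH:8][CH:4]=[C:3](c2cccc(Cl)c2)[S:2]1` and the ethoxy member is `CCO[C:3]1=[CH:4][CH:8]=[CH:9][C:6](C)(C)[S:2]1`. In both, S2 is bonded to C6, which carries two methyl groups, and to C3, which carries the group that varies. C9 is the ring CH next to C6, C4 the ring CH next to C3, and C8 stands between C4 and C9. In the ethoxy member an oxygen sits directly on C3. In the 3-chlorophenyl member an aryl carbon sits there, and the chlorine stands at the meta position of that aryl ring, further off. The step for the aryl case is `C[C:6]1(C)[CH:9]=[CH:8][CH:4]=[C:3](c2cccc(Cl)c2)[S:2]1>>C[C:6](C)=[CH:9]/[CH:8]=[CH:4]\[C:3](c1cccc(Cl)c1)=[S:2]`, and the ethoxy case is drawn the same way. Reading the drawing: S2-C6 breaks, S2-C3 rises to a double bond, C6-C9 and C8-C4 rise to double bonds, and C9-C8 and C4-C3 drop to single bonds. So the one change sits on C3, an atom next to S2 and one atom away from the bond that breaks.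

The forecaster reasoned that the oxygen lone pair of the ethoxy group would feed the forming carbon-sulfur double bond and help S2 let go of C6. The forecaster judged that this donation would count for less in the closed ring. The forecaster expected the aryl group to gain little on the way to the transition state, since it would conjugate in the reactant too. The meta chlorine might make C3 slightly less willing to share with sulfur. The forecaster concluded that the ethoxy member would have the lower barrier, and it guessed a size for the gap as well.

Unless something else is named, an energy here is an electronic energy at ωB97M-V/def2-TZVP on geometries from B3LYP-D3(BJ)/def2-SVP in the gas phase, and a barrier is counted from the reactant at its lowest located minimum. The blind forecast that the ethoxy member would have the lower barrier holds: the barrier in electronic energy above the reactant at its lowest located minimum at ωB97M-V/def2-TZVP//B3LYP-D3(BJ)/def2-SVP in the gas phase for the 3-chlorophenyl member, 31.6 kcal/mol, is higher than that for the ethoxy member, 25.4 kcal/mol. Then the size: the blind forecast of 3.0 kcal/mol for the gap by which the ethoxy member would lie below the other, both barriers taken in electronic energy above the reactant at its lowest located minimum at ωB97M-V/def2-TZVP//B3LYP-D3(BJ)/def2-SVP in the gas phase, came out 3.2 kcal/mol too small. Member against member, the barrier in electronic energy above the reactant at its lowest located minimum at ωB97M-V/def2-TZVP//B3LYP-D3(BJ)/def2-SVP in the gas phase of the 3-chlorophenyl member lies 6.2 kcal/mol above that of the ethoxy member. The calculation also has a second pair of barriers: the barrier in electronic energy above the reactant at its lowest located minimum at B3LYP-D3(BJ)/def2-SVP in the gas phase for the 3-chlorophenyl member, 23.7 kcal/mol, is higher than that for the ethoxy member, 16.4 kcal/mol.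

Now the transition states. The bond to ask about there is S2-C6, the one that breaks. The bond orders are of Wiberg's kind, in the IAO basis, at B3LYP-D3(BJ)/def2-SVP. In the optimised structures, S2-C6 at the transition state of the 3-chlorophenyl member, 2.63 Å, is longer than that bond at the transition state of the ethoxy member, 2.46 Å. Turning to bond order, the share of its change in bond order that S2-C6 has made at the transition state of the 3-chlorophenyl member, 73%, is larger than that at the transition state of the ethoxy member, 60%. For the position on the path, the transition state is late in both members. At the open-chain end of the step, the calculation says that the reaction energy in electronic energy between the separate, relaxed molecules of the two sides at ωB97M-V/def2-TZVP//B3LYP-D3(BJ)/def2-SVP in the gas phase for the ethoxy member, 5.5 kcal/mol, is lower than that for the 3-chlorophenyl member, 17.7 kcal/mol.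

Does the barrier go along with the S2-C6 distance at the transition state in this pair?

In this pair the lower barrier in electronic energy above the reactant at its lowest located minimum at ωB97M-V/def2-TZVP//B3LYP-D3(BJ)/def2-SVP in the gas phase goes with the shorter S2-C6 distance at the transition state.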